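Here is the step on the board: `C1COC([Se:2]C2OCCO2)O1.FC(F)(F)[C:8](=[O:9])[O:6][OH:1]>>C1COC([Se:2](C2OCCO2)=[O:1])O1.FC(F)(F)[C:8]([OH:9])=[O:6]`. Se2 is bonded to two carbons, and each of those carbons stands between two ring oxygens. O1 carries H1 and is bonded to O6. O6 sits on C8, which also holds the double-bonded O9 and a trifluoromethyl group. Partner A is `C1COC([Se:2]C2OCCO2)O1`, which bears Se2, and partner B is `[O:9]=[C:8]([O:6][OH:1])C(F)(F)F`, which bears O1, H1, O6, C8 and O9. As drawn, from left to right, this step is an oxidation of a selenide to the selenoxide by a peracid.

We read off the drawing that Se2-O1 and H1-O9 form, while O1-H1 and O1-O6 break. O6-C8 rises to a double bond, and C8-O9 drops to a single bond. Charges are IAO charges and bond orders are Wiberg bond orders in the IAO basis, at B3LYP-D3(BJ)/def2-SVP.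

Now we have questions for the board. Where do the bonds stand at the saddle point? Does the hydrogen move in the same stretch of the path as the oxygen? Which partner gives electrons?

At the start of the path we have O1-O6 measuring 1.43 Å at the reactant end of the path and O1-H1 measuring 1.01 Å. The optimised saddle point has Se2-O1 at 2.64 Å and H1-O9 at 1.98 Å and O1-H1 at 0.99 Å and O1-O6 at 1.60 Å at the transition state, with a single imaginary frequency of 259i cm-1. On the motion across the saddle, Se2-O1 makes up 50% of the stretching of the four forming and breaking bonds in the imaginary mode, and O1-O6 makes up 47% of the stretching of the four forming and breaking bonds in the imaginary mode.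

How far have the bonds come? In the calculation, Se2-O1 has covered 15% of the way to its product bond order at the transition state, and O1-O6 has covered 23% of the way to its product bond order. Over all four, the four forming and breaking bonds have made 8% of their change in bond order on average, and this is an early transition state.

As for the hydrogen, along the path Se2-O1 changes before O1-H1, and along the path O1-O6 changes before O1-H1. Along the path H1-O9 and O1-H1 change together. The path runs in two stages through a single transition state, with no minimum between them.

Turning to the electrons, partner A has given up 0.21 e of charge at the transition state, and partner B has taken up 0.21 e of charge at the transition state. For the orbitals, the gap from the HOMO of partner B to the LUMO of partner A at B3LYP-D3(BJ)/def2-SVP, 8.9 eV, is larger than the gap from the HOMO of partner A to the LUMO of partner B at B3LYP-D3(BJ)/def2-SVP, 4.2 eV.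

Now to the energies: what follows is electronic energy at ωB97M-V/def2-TZVP on geometries from B3LYP-D3(BJ)/def2-SVP in the gas phase, with each barrier counted from the complex of the two partners, wherever nothing else is named. What does it cost to bend each partner into shape? We find that the electronic distortion energy of partner B at B3LYP-D3(BJ)/def2-SVP in the gas phase, 7.0 kcal/mol, is larger than that of partner A, 3.6 kcal/mol. Against that cost stands an electronic interaction energy of -16.7 kcal/mol between the two distorted partners at the transition state at B3LYP-D3(BJ)/def2-SVP in the gas phase.

How high is the climb? The calculation arrives at an 11.0 kcal/mol barrier above the complex of the two partners, in electronic energy at ωB97M-V/def2-TZVP//B3LYP-D3(BJ)/def2-SVP in the gas phase. And where does the step end? It closes with a reaction energy that comes to -42.0 kcal/mol between the minima at the two ends of the path, in electronic energy at ωB97M-V/def2-TZVP//B3LYP-D3(BJ)/def2-SVP in the gas phase.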